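`C[C:6]#[N+:1][N-:4]c1ccc(C#N)cc1.[CH2:7]=[O:9]`

One position on the aryl ring is what changes here: the ring carbon opposite the one that carries N4. Four groups are tried on it, cyano, fluoro, nitro and methoxy, and the rest of the drawing is common to all four members. I like to see the structures before any energy, and the cyano member draws like this: `C[C:6]#[N+:1][N-:4]c1ccc(C#N)cc1.[CH2:7]=[O:9]>>C[C:6]1=[N:1][N:4](c2ccc(C#N)cc2)[CH2:7][O:9]1`.

Take the two molecules one at a time. The aryl-bearing one, `C[C:6]#[N+:1][N-:4]c1ccc(C#N)cc1`, has a chain of three atoms, C6, N1 and N4, with a methyl group on C6 and the aryl ring on N4. N1 carries a formal plus charge, N4 a formal minus charge, and C6-N1 is drawn as a triple bond. The other molecule is formaldehyde, `[CH2:7]=[O:9]`, with C7 double-bonded to O9.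

Two bonds form: C6-O9 and N4-C7. O9 ends up on C6 and C7 ends up on N4, and the three-atom chain and the two atoms of formaldehyde close into the product, `C[C:6]1=[N:1][N:4](c2ccc(C#N)cc2)[CH2:7][O:9]1`. Its new ring is five-membered and runs through C6, N1, N4, C7 and O9. In that ring O9-C7 drops to a single bond, and C6-N1 is drawn as a double bond. C6 keeps its methyl group and N4 keeps its aryl ring.

The same two bonds form in every member. The other three starting molecules are `C[C:6]#[N+:1][N-:4]c1ccc(F)cc1` for fluoro, `C[C:6]#[N+:1][N-:4]c1ccc([N+](=O)[O-])cc1` for nitro and `C[C:6]#[N+:1][N-:4]c1ccc(OC)cc1` for methoxy, and formaldehyde is the partner each time. The group that varies is attached to none of the reacting atoms; the aryl ring stands between it and N4.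

As drawn, the four groups fall into two pairs. In the cyano and nitro members the atom joined to the ring carries a multiple bond: a carbon triple-bonded to nitrogen in the one, a nitrogen double-bonded to oxygen in the other. In the fluoro and methoxy members the atom joined to the ring is held by single bonds alone: a fluorine in the one, an oxygen that goes on to a methyl group in the other.

That leaves some plain questions for anyone choosing a group for this position. How high is the barrier with each group, and do the two pairs come apart? Does the reaction energy change from group to group along with it? What does the transition state look like in each member, and how evenly do the two new bonds change?

Energies come now, and they need their terms. The setting, unless another is named: electronic energy, ωB97M-V/def2-TZVP//B3LYP-D3(BJ)/def2-SVP, the gas phase, with a barrier measured from the separated molecules.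

The calculation lines the four groups up in rising order of the barrier in electronic energy above the separated molecules at ωB97M-V/def2-TZVP//B3LYP-D3(BJ)/def2-SVP in the gas phase: the fluoro member, -1.5 kcal/mol, and the methoxy member, -1.4 kcal/mol, and the cyano member, -1.2 kcal/mol, and the nitro member, -0.8 kcal/mol, about the same. The spread across the four comes to a range of 0.7 kcal/mol between the lowest and the highest value of the barrier in electronic energy above the separated molecules at ωB97M-V/def2-TZVP//B3LYP-D3(BJ)/def2-SVP in the gas phase in the series.

Now the reaction energy, the next thing to set beside those barriers. The four reactions line up in rising order of the reaction energy in electronic energy between the separate, relaxed molecules of the two sides at ωB97M-V/def2-TZVP//B3LYP-D3(BJ)/def2-SVP in the gas phase: the fluoro member, -62.5 kcal/mol, and the methoxy member, -62.5 kcal/mol, and the cyano member, -62.2 kcal/mol, and the nitro member, -62.0 kcal/mol, about the same.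

Next comes the transition state itself. The bond orders are of Wiberg's kind, in the IAO basis, at B3LYP-D3(BJ)/def2-SVP. Where on the path does the transition state stand, and how far have the two new bonds come there? The transition state is early in all four members.

Taking the pairs from the drawing in turn, the two forming bonds have made 23% of their change in bond order on average at the transition state of the cyano member, and the two forming bonds have made 23% of their change in bond order on average at the transition state of the nitro member. For the pair held by single bonds at the ring, the two forming bonds have made 24% of their change in bond order on average at the transition state of the fluoro member, and the two forming bonds have made 24% of their change in bond order on average at the transition state of the methoxy member.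

Distances put the same point of the path into real space, and they are what I would want to see on a model of the structure. The optimised structures have C6-O9 at 2.14 Å and N4-C7 at 2.17 Å at the transition state of the cyano member, next to C6-O9 at 2.13 Å and N4-C7 at 2.17 Å at the transition state of the nitro member. The other pair has C6-O9 at 2.15 Å and N4-C7 at 2.16 Å at the transition state of the fluoro member, next to C6-O9 at 2.16 Å and N4-C7 at 2.15 Å at the transition state of the methoxy member. For these two members the reacting atoms form a ring of five atoms at the transition state.

One question remains: how evenly do the two new bonds change in each member? The pair with the multiple bond at the ring comes out with a synchronicity of 0.80 at the transition state of the cyano member and a synchronicity of 0.80 at the transition state of the nitro member. The pair held by single bonds comes out with a synchronicity of 0.78 at the transition state of the fluoro member and a synchronicity of 0.78 at the transition state of the methoxy member.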